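Which groups sit on or next to the reacting atoms of `C[N+:8](=[CH2:7])[C-:9](c1ccncc1)[CH:1]=[C:3](C)[CH3:4]>>C[N:8]([CH3:7])/[C:9](c1ccncc1)=[CH:1]\[C:3](C)=[CH2:4]`? H4 stands on C4, a methyl carbon bonded to C3, and C3 bears a second methyl group. C7 is a methylene end, double-bonded to N8, and N8 bears a methyl group.

The step drawn here, read from left to right, is a [1,6] shift of hydrogen from a methyl group, cis to the dipole on the far carbon of the vinyl group, to the methylene end of a vinyl azomethine ylide, giving an N-methyl-1-aminodiene.

What is the molecule on the left? It is neutral overall and carries two formal charges, plus on N8 and minus on C9. C9 bears a pyridine ring. The vinyl group of the ylide is the double bond C3-C1, with C1 standing on C9.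

What is the molecule on the right? It carries no formal charge. It is a diene whose two double bonds are C1-C9 and C4-C3, linked through C3-C1. N8 stands on C9 as an amine nitrogen with two methyl groups.

Which bonds are new on the right, and which are gone? H4-C7 is the new bond, and H4-C4 is lost. C4-C3 rises to a double bond, and C1-C9 rises to a double bond. C3-C1 drops to a single bond, and N8-C7 drops to a single bond.

What do the two reacting carbons become? C4 is a methylene end on the right, and C7 is a methyl carbon on N8.

Both reaction energies are taken between the reactant and the product, each at its lowest located minimum, the reactant side's energy being taken off the product side's; the class is one in which one molecule becomes another; a single level serves throughout, B3LYP-D3(BJ)/def2-SVP in the gas phase, for geometries and harmonic frequencies too.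

The electronic reaction energy of this step, -17.3 kcal/mol, becomes -16.8 kcal/mol with zero-point energy: the correction amounts to +0.5 kcal/mol.

Zero-point energy is what vibrations hold even at absolute zero, and the correction is its change from the reactant side to the product side; no molecule is gained or lost here, so the correction reflects stiffer or softer vibrations, not more or fewer of them.

Over all 17,607 computed steps in which one molecule becomes another, whatever their class, none larger than 26 non-hydrogen atoms, the median of the corrections is 0.0 kcal/mol and four in five fall between -0.9 kcal/mol and +1.9 kcal/mol; for a step whose class is not counted, that gives the rule by the count of molecules: the electronic reaction energy as it stands, margin 1.9 kcal/mol.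

Counting this class alone, 127 steps give a median correction of +1.0 kcal/mol, four in five between +0.6 kcal/mol and +1.6 kcal/mol; this step lies under that range.

The class's rule gives a further step's reaction energy with zero-point energy as its electronic reaction energy plus 1.0 kcal/mol, and its margin is 0.6 kcal/mol, that range's farthest reach from its median, which covers at least four in five of the counted steps; both margins are on the correction between the two kinds of energy, neither on the level's own error; 0.6 kcal/mol on a median correction of 1.0 kcal/mol: more than half: what the class adds for a further step is the direction of the correction more than a number.

Here the rule by the count of molecules leaves -17.3 kcal/mol as it stands, and the calculation gives -16.8 kcal/mol: a gap of 0.5 kcal/mol, inside that rule's margin of 1.9 kcal/mol.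

By the class's median, -17.3 kcal/mol plus 1.0 kcal/mol, the estimate for this step is -16.3 kcal/mol: a gap of 0.5 kcal/mol to the computed -16.8 kcal/mol, inside the class's margin of 0.6 kcal/mol; the two estimates are equally close; a step beyond the end of the class's range that lies nearer the median can still lie inside the class's margin, which is that range's longer side.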